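`CC[CH:8]=[N+:4]=[N-:5].CCS[CH:7]=[CH2:1]`

Start with the ring of five atoms in which the bonds change: C8, N4, N5, C1 and C7. You get three of these atoms from one partner and two from the other, and here is the step as drawn: `CC[CH:8]=[N+:4]=[N-:5].CCS[CH:7]=[CH2:1]>>CCS[C@H:7]1[C@@H:8](CC)[N:4]=[N:5][CH2:1]1`. As drawn, from left to right, this step is a 1,3-dipolar cycloaddition of a diazo compound to an alkene.

Take the left-hand partner on its own, `CC[CH:8]=[N+:4]=[N-:5]`. Read along its chain of atoms: C8 carries the ethyl group and one hydrogen, N4 is the central nitrogen with the formal plus charge, and N5 is the terminal nitrogen with the formal minus charge. Now take the right-hand partner, `CCS[CH:7]=[CH2:1]`. C7 carries the sulfur with its own ethyl group, and C1 is the methylene end of the double bond.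

Compare the product, `CCS[C@H:7]1[C@@H:8](CC)[N:4]=[N:5][CH2:1]1`. There C8 is bonded to C7, N5 is bonded to C1, and the five atoms make one ring. Mind the labels here: the sulfur stays outside that ring, bonded to C7, and the ethyl group on C8 stays outside it too. Two bonds form, then: C8-C7 forms and N5-C1 forms. C8-N4 drops to a single bond, and C7-C1 drops to a single bond. You see a double bond between N4 and N5 on both sides of the arrow.

To walk along the path, you need two conventions. The level is B3LYP-D3(BJ)/def2-SVP in the gas phase, the energies are given in electronic energy and a barrier is counted from the complex of the two partners, unless something else is named. By bond order is meant the Wiberg bond order in the IAO basis.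

Let us go from the reactant end towards the product end. Keep your eye on the pair C8 and C7 and on the pair N5 and C1, the atoms that the new bonds join. 26% into the stretch of the path in which the bonds change, the electronic energy at B3LYP-D3(BJ)/def2-SVP in the gas phase stands at 15.6 kcal/mol above the complex of the two partners; C8-C7 is 2.42 Å long (bond order 0.19), N5-C1 is 2.38 Å long (0.18).

Where does the transition state lie? The transition state comes at 41% of the stretch of the path in which the bonds change. How high does it stand? The calculation gives an 18.1 kcal/mol barrier in electronic energy above the complex of the two partners at B3LYP-D3(BJ)/def2-SVP in the gas phase. Right beside it stands a 20.4 kcal/mol barrier in electronic energy above the complex of the two partners at ωB97M-V/def2-TZVP//B3LYP-D3(BJ)/def2-SVP in the gas phase. How far have the forming bonds come at that point? The two forming bonds have made 35% of their change in bond order at the transition state, on average: by that measure (under 40% early, over 60% late) it is early; where it lies on the way, in per cent of the stretch, is another measure.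

The path has a single stage. Now look once more at C8-C7 and N5-C1. 98% into the stretch of the path in which the bonds change, the electronic energy at B3LYP-D3(BJ)/def2-SVP in the gas phase stands at 17.8 kcal/mol below the complex of the two partners; C8-C7 is 1.65 Å long (bond order 0.93), N5-C1 is 1.63 Å long (0.91). At 98% of that stretch the path is not yet at its end: the energy there lies 9.6 kcal/mol above the minimum at the product end of the path. For the step as drawn, the calculation arrives at a -27.4 kcal/mol reaction energy in electronic energy between the minima at the two ends of the path at B3LYP-D3(BJ)/def2-SVP in the gas phase.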